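In the nitrone `C/[CH:4]=[N+:3](/C)[O-:8]`, C4 carries one methyl group and is double-bonded to N3, which bears the second methyl group and O8. The alkyne `CC(=O)OC[C:5]#[C:7]C` has a methyl group on C7 and the acetoxymethyl group on C5. Its counterpart `C[C:7]#[C:5]C1CCC1` has the same methyl group on C7 and a cyclobutyl group on C5. The group on C5 is the one change between the two reactions. The step as drawn is `C/[CH:4]=[N+:3](/C)[O-:8].CC(=O)OC[C:5]#[C:7]C>>CC(=O)OC[C:5]1=[C:7](C)[C@@H:4](C)[N:3](C)[O:8]1`. C4-C7 forms and O8-C5 forms, so a five-membered ring closes. The varied group thus sits directly on an atom that takes up a new bond, and C7 is its neighbour.

The forecaster reasoned that the alkyne would be the accepting partner. From the structures, the ester oxygen of the acetoxymethyl group should pull electron density out of the triple bond, and the cyclobutyl ring should push density into it. The forecaster argued that the branched ring carbon on C5 would impede the approach of O8, while the unbranched methylene of the acetoxymethyl group would leave that contact open. Both effects were thought to be moderate. The forecaster expected the acetoxymethyl member to have the lower barrier, and it guessed a definite gap between the two.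

Energies are given in electronic energy at ωB97M-V/def2-TZVP//B3LYP-D3(BJ)/def2-SVP in the gas phase and a barrier is counted from the separated molecules, unless something else is named. Turning to the order of the two barriers, the blind forecast that the acetoxymethyl member would have the lower barrier holds: the barrier in electronic energy above the separated molecules at ωB97M-V/def2-TZVP//B3LYP-D3(BJ)/def2-SVP in the gas phase for the acetoxymethyl member, 14.4 kcal/mol, is lower than that for the cyclobutyl member, 16.2 kcal/mol. The blind forecast of 2.0 kcal/mol for the gap by which the acetoxymethyl member would lie below the other, both barriers taken in electronic energy above the separated molecules at ωB97M-V/def2-TZVP//B3LYP-D3(BJ)/def2-SVP in the gas phase, came out 0.2 kcal/mol too large, which counts as a hit. Going from acetoxymethyl to cyclobutyl on C5, the barrier in electronic energy above the separated molecules at ωB97M-V/def2-TZVP//B3LYP-D3(BJ)/def2-SVP in the gas phase of the cyclobutyl member lies 1.8 kcal/mol above that of the acetoxymethyl member.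

What do the two transition states look like? The charges are IAO charges and the bond orders are of Wiberg's kind, in the IAO basis, at B3LYP-D3(BJ)/def2-SVP. The bond at the varied position is O8-C5, and its partner is C4-C7. How far have these two come, and how is charge placed on the atoms of the ring? The two members are about the same in the mean share of their change in bond order that the two forming bonds have made, the charge on C4, the charge on O8, the charge on C5 and the synchronicity, all at the transition state. On the position along the path, the transition state is early in both members. The neighbour of C5 remains to be read. The two members show C7 with a charge of -0.09 e at the transition state of the acetoxymethyl member and C7 with a charge of -0.11 e at the transition state of the cyclobutyl member.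

Where does each step end? The acetoxymethyl member comes to a reaction energy of -49.0 kcal/mol in electronic energy between the separate, relaxed molecules of the two sides at ωB97M-V/def2-TZVP//B3LYP-D3(BJ)/def2-SVP in the gas phase for the acetoxymethyl member. The cyclobutyl member, with its product `CC1=C(C2CCC2)ON(C)[C@@H]1C`, comes to a reaction energy of -48.0 kcal/mol in electronic energy between the separate, relaxed molecules of the two sides at ωB97M-V/def2-TZVP//B3LYP-D3(BJ)/def2-SVP in the gas phase for the cyclobutyl member. For comparison, the barrier in electronic energy above the separated molecules at B3LYP-D3(BJ)/def2-SVP in the gas phase for the cyclobutyl member, 10.9 kcal/mol, is higher than that for the acetoxymethyl member, 8.8 kcal/mol.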